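Start from what stands on the reacting atoms in the drawing: `C[C@@H:7]([O:3]N)[CH2:4][NH2:5]>>C[C@H:7]([NH2:5])[CH2:4][O:3]N`. A class here gathers steps in which the same bonds change; in this step a carbon-nitrogen bond forms, a carbon-oxygen bond forms, a carbon-nitrogen bond breaks and a carbon-oxygen bond breaks; its fellow members are steps that start from one molecule, from two public data sets, recomputed here. In the steps of one class the same bonds change and the same ones share an atom; the members have at most 10 non-hydrogen atoms. The reactant is a three-carbon chain. C7, the middle carbon, carries a methyl group, one hydrogen and O3, and O3 in turn carries an unlabelled nitrogen with its two hydrogens. C4, the end carbon next to C7, is a methylene carbon and carries N5, an amino group. With four different groups on it, C7 is a stereocentre. Both sides of the arrow hold the same atoms, so one molecule goes in and one comes out as an isomer. Four bonds change in this one step, two forming and two breaking. C7-O3 breaks and C4-N5 breaks, while C7-N5 forms and C4-O3 forms. At the saddle point C7, O3, C4 and N5 form a ring of four atoms. What is new in the product is the pairing of carbon and heteroatom: C7 now bears N5 as an amino group beside the methyl group, and C4 bears O3, which brings its own nitrogen along. Counted from the minimum at the reactant end of the path: electronic energies, gas phase, geometries from B3LYP-D3(BJ)/def2-SVP throughout. -1.9 kcal/mol: by so much this step's barrier moves from M06-2X/def2-TZVP, 88.1 kcal/mol, to ωB97M-V/def2-TZVP, 86.2 kcal/mol. Eight of ten of the 107 steps of its class computed alike show a move between -3.6 kcal/mol and -0.8 kcal/mol, with a median of -2.1 kcal/mol: this step lies inside that span. Add the class's median to a barrier at M06-2X/def2-TZVP: in eight of ten or more of these steps the sum lay within 1.5 kcal/mol of the barrier at ωB97M-V/def2-TZVP; on a next step of the class allow for as much. This step's own barriers, 88.1 kcal/mol at M06-2X/def2-TZVP and 86.2 kcal/mol at ωB97M-V/def2-TZVP, differ by 1.9 kcal/mol; adding the median gives 86.0 kcal/mol and leaves 0.2 kcal/mol: within the allowance. This step is one of the 107 steps counted.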